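`C=[C:5]([CH:2]=O)[C:9](O)=[O:1]`

As drawn, the alkene carbon C5 carries both a formyl group and a carboxylic acid group, and these two groups are the site of the change in this reaction: `C=[C:5]([CH:2]=O)[C:9](O)=[O:1]>>C=[C:5]=[C:9](O)[O:1][CH:2]=O`. The steps of its class are taken from two public data sets and computed anew: those in which the same pattern of bonds between the same elements forms, breaks and changes in order.

The reactant is an acrylic acid with a formyl group on its alpha carbon. C5 holds a terminal methylene group through a double bond, and it holds the formyl carbon C2 and the carboxyl carbon C9 through single bonds. C2 carries one hydrogen and a doubly bonded oxygen. C9 carries a hydroxyl group and the carbonyl oxygen O1. Neither structure bears a formal charge, and the two are isomers. The atoms O1, C9, C5 and C2 make up an open chain in the reactant, with O1 and C2 at its two ends.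

In this step the C5-C2 bond breaks and the C2-O1 bond forms, so the formyl group passes from carbon to oxygen with its hydrogen and its own oxygen still attached. C9-C5 rises to a double bond, and C9-O1 drops to a single bond. The methylene group stays on C5, and the hydroxyl group stays on C9. At the saddle point the reacting atoms form a ring of four atoms.

The product, `C=[C:5]=[C:9](O)[O:1][CH:2]=O`, is an allene: C5 now has double bonds on both sides, and C9 bears the hydroxyl group and O1, which is now the ester oxygen of a formate.

Electronic energies in the gas phase, barriers from the minimum at the reactant end of the path; both levels on geometries from B3LYP-D3(BJ)/def2-SVP. Between M06-2X/def2-TZVP and ωB97M-V/def2-TZVP this step's barrier moves by -0.5 kcal/mol: from 63.5 kcal/mol to 63.0 kcal/mol. In its class, 241 steps computed alike, the same change comes to -0.4 kcal/mol in the median and to between -1.3 kcal/mol and +0.7 kcal/mol in eight of ten: this step lies inside that span. A small median move, -0.4 kcal/mol: what counts on a next step of this class computed alike is the allowance, 1.1 kcal/mol around the barrier at M06-2X/def2-TZVP with the median added: it held in eight of ten or more of these steps. For this step too the sum came within the allowance: 63.1 kcal/mol, 0.1 kcal/mol from its barrier at ωB97M-V/def2-TZVP; taken as it is, the barrier at M06-2X/def2-TZVP misses that at ωB97M-V/def2-TZVP by 0.5 kcal/mol; this step is one of the 241 steps counted.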